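Read as drawn, `O=c1o[c:1](-c2ccccc2)[cH:3][cH:8][cH:7]1.CS[C:5]#[CH:6]>>CS[C:5]1=[CH:6][C@H:7]2C(=O)O[C@:1]1(c1ccccc1)[CH:3]=[CH:8]2` places a distinct group at or beside each reacting atom. The ring on the left is a six-membered lactone. Its C1 carries the phenyl group and is bonded to the ring oxygen, C7 is bonded to the carbonyl carbon, and C3 and C8, each with one hydrogen, lie between those two ends. In the alkyne, C5 carries the methylsulfanyl group through sulfur, and C6 is the terminal carbon with its hydrogen. The product as drawn fixes the pairing. C1 is joined to C5 and C7 is joined to C6, so the carbon bearing phenyl and the carbon bearing sulfur stand next to each other, and the terminal carbon of the alkyne is bonded to the carbon that holds the carbonyl group. Two bonds form, C1-C5 and C7-C6, and none breaks. The triple bond C6-C5 drops to a double bond. In the lactone ring, C3-C1 and C7-C8 each drop to a single bond, and C8-C3 rises to a double bond. The six carbons C1, C3, C8, C7, C6 and C5 now make a new six-membered ring with two double bonds, one between C3 and C8 and one between C5 and C6. The lactone group stays intact and spans that ring as a bridge, with its oxygen on C1 and its carbonyl carbon on C7. C1 ends with four different neighbours: oxygen, the phenyl group, C3 and C5. C7 ends with hydrogen, the carbonyl carbon, C8 and C6. Both are stereocentres in the product as drawn. The methylsulfanyl group stays on C5, now a carbon of a double bond, and the hydrogen stays on C6.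

Each number in a solvent rests on single points at the gas-phase geometries, in electronic energy at B3LYP-D3(BJ)/def2-SVP, and is set against the gas phase; the barrier is counted from the complex of the two partners; up to 0.5 kcal/mol counts as about the same. The calculation gives this step a barrier of 25.2 kcal/mol in the gas phase. For acetonitrile, the conductor-like model lowers the barrier by 0.3 kcal/mol; SMD lowers it by 0.6 kcal/mol: the first counts as about the same as in the gas phase. For toluene, the conductor-like model lowers the barrier by 0.2 kcal/mol; SMD lowers it by 0.5 kcal/mol: both count as about the same as in the gas phase. In the conductor-like model the barrier comes out about the same in acetonitrile and in toluene: 0.1 kcal/mol apart. By charge is meant the IAO charge. The labelled atoms are the carbons C1, C3, C8 and C7 of the lactone ring and C5 and C6 of the alkyne; at them C1-C5 and C7-C6 form, C8-C3 rises to a double bond, C7-C8 and C3-C1 drop to single bonds, and C6-C5 drops to a double bond. At the transition state the labelled atoms bear about as much charge, signs aside, as at the reactant end of the path. Take 100 steps computed alike whose labelled atoms bear about as much charge, signs aside, at the transition state: acetonitrile in the conductor-like model lowers the barrier in 47 of them, leaves it about the same in 35 and raises it in 18; this step is among the 35 with about the same barrier; in SMD acetonitrile lowers this step's barrier.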